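Take the step as drawn: `CC/[CH:4]=[CH:8]/[CH:5]=[CH2:3].O=C[C:9](F)=[CH2:1]>>CC[C@@H:4]1[CH:8]=[CH:5][CH2:3][CH2:1][C@:9]1(F)C=O`. What sits on the atoms that must react? On the first molecule, C4 carries an ethyl group, while C3 is a bare methylene end; between them lie C8 and C5. On the second molecule, C9 carries a fluorine and a formyl group, while C1 is a methylene end. So each partner brings one substituted end and one bare end. Two bonds form, C3-C1 and C4-C9, and in the drawn product they close a six-membered ring in which C4 and C9 are neighbours. C5-C8 rises to a double bond, while C1-C9, C3-C5 and C8-C4 each drop to a single bond.

The step drawn here, read from left to right, is a Diels-Alder reaction.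

The saddle point and the minima on both sides were optimised at B3LYP-D3(BJ)/def2-SVP in the gas phase. Every other level you meet here is a single point on those geometries. At the saddle point the reacting atoms form a ring of six atoms, endo, with the formyl group as the reference group. So what is open? How high is the barrier at the geometry's own level? What do the other levels give for these structures, and how far apart do the numbers lie?

Here the level is B3LYP-D3(BJ)/def2-SVP in the gas phase, energies are told in electronic energy and a barrier is measured from the separated molecules, save where something else is named. Your starting number comes from the geometry's own level: the calculation gives a barrier of 8.3 kcal/mol at B3LYP-D3(BJ)/def2-SVP in the gas phase, in electronic energy, above the separated molecules. And the level that leaves out the dispersion term? There you find a barrier of 17.7 kcal/mol at B3LYP/def2-SVP//B3LYP-D3(BJ)/def2-SVP in the gas phase, in electronic energy, above the separated molecules. Now change the basis set alone, and you get a barrier of 7.5 kcal/mol at B3LYP-D3(BJ)/6-31G(d)//B3LYP-D3(BJ)/def2-SVP in the gas phase, in electronic energy, above the separated molecules. Two levels remain, each with another functional and another basis set. One of them yields a barrier of 15.0 kcal/mol at M06-2X/def2-TZVP//B3LYP-D3(BJ)/def2-SVP in the gas phase, in electronic energy, above the separated molecules. The other yields a barrier of 9.6 kcal/mol at PBE0-D3(BJ)/def2-TZVP//B3LYP-D3(BJ)/def2-SVP in the gas phase, in electronic energy, above the separated molecules.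

Now the two ends of the step. The geometry's own level yields a -44.4 kcal/mol reaction energy at B3LYP-D3(BJ)/def2-SVP in the gas phase, in electronic energy, between the separate, relaxed molecules of the two sides. Leaving out the dispersion term gives a -34.8 kcal/mol reaction energy at B3LYP/def2-SVP//B3LYP-D3(BJ)/def2-SVP in the gas phase, in electronic energy, between the separate, relaxed molecules of the two sides. The change of basis set brings a -44.5 kcal/mol reaction energy at B3LYP-D3(BJ)/6-31G(d)//B3LYP-D3(BJ)/def2-SVP in the gas phase, in electronic energy, between the separate, relaxed molecules of the two sides. The next level has a -44.2 kcal/mol reaction energy at M06-2X/def2-TZVP//B3LYP-D3(BJ)/def2-SVP in the gas phase, in electronic energy, between the separate, relaxed molecules of the two sides. The final one has a -47.0 kcal/mol reaction energy at PBE0-D3(BJ)/def2-TZVP//B3LYP-D3(BJ)/def2-SVP in the gas phase, in electronic energy, between the separate, relaxed molecules of the two sides.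

How far does each barrier stand from the geometry's own value? Take the levels in the same order. At B3LYP-D3(BJ)/def2-SVP, in electronic energy, the D3(BJ) dispersion term lowers the barrier, counted from the separated molecules, by 9.4 kcal/mol. Next, going from B3LYP-D3(BJ)/def2-SVP to B3LYP-D3(BJ)/6-31G(d)//B3LYP-D3(BJ)/def2-SVP, in electronic energy in the gas phase, moves the barrier, counted from the separated molecules, by 0.8 kcal/mol: the two values count as about the same. Then, going from B3LYP-D3(BJ)/def2-SVP to M06-2X/def2-TZVP//B3LYP-D3(BJ)/def2-SVP, in electronic energy in the gas phase, raises the barrier, counted from the separated molecules, by 6.7 kcal/mol. Finally, going from B3LYP-D3(BJ)/def2-SVP to PBE0-D3(BJ)/def2-TZVP//B3LYP-D3(BJ)/def2-SVP, in electronic energy in the gas phase, raises the barrier, counted from the separated molecules, by 1.3 kcal/mol.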